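`[CH:3]#[N+:8][CH2-:2].CC(=O)O[CH:1]=[CH2:6]>>CC(=O)O[C@@H:1]1[CH2:2][N:8]=[CH:3][CH2:6]1`

`[CH:3]#[N+:8][CH2-:2].N#CC[CH:1]=[CH2:6]>>N#CC[C@@H:1]1[CH2:2][N:8]=[CH:3][CH2:6]1`

As drawn, from left to right, either reaction is a 1,3-dipolar cycloaddition of a nitrile ylide to an alkene.

The single change between the two structures is the group on C1: an acetoxy group, bonded through oxygen, in the acetoxy member; a cyanomethyl group, bonded through its methylene carbon, in the cyanomethyl member. C1 is an alkene carbon that takes up a new bond, so the changed group sits directly on a reacting atom. The nitrile ylide, shared by both members, is a three-atom chain: C3 bears one hydrogen and is triple-bonded to N8, which carries the positive charge, and C2 is a methylene carbon carrying the negative charge. C6 is the terminal methylene carbon of the alkene. Two bonds form, C3-C6 and C2-C1, and C6-C1 drops to a single bond. Each product is a cyclic imine: a five-membered ring of four carbons and one nitrogen. Its ring atoms in sequence are C1, C2, N8, C3 and C6, with a double bond between N8 and C3.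

The kind of energy and the medium stay the same throughout: electronic energy, in the gas phase; no lower barrier is named where the two lie within 1.0 kcal/mol; one set of geometries, from B3LYP-D3(BJ)/def2-SVP, serves both levels; both members' barriers are counted from the separated molecules. For the acetoxy member the barrier at B3LYP/def2-SVP is 10.8 kcal/mol, for the cyanomethyl member it is 9.7 kcal/mol; the gap is 1.1 kcal/mol, and the lower barrier is the cyanomethyl member's. The barriers at B3LYP-D3(BJ)/def2-SVP are 4.8 kcal/mol for the acetoxy member and 3.2 kcal/mol for the cyanomethyl member; the cyanomethyl member's is the lower by 1.6 kcal/mol. Set against B3LYP/def2-SVP, B3LYP-D3(BJ)/def2-SVP moves the acetoxy member's barrier by -6.0 kcal/mol and the cyanomethyl member's by -6.5 kcal/mol; the gap, the cyanomethyl member's barrier less the acetoxy member's, goes from -1.1 kcal/mol to -1.6 kcal/mol: a move of 0.5 kcal/mol. Among 84 counted pairs that 96 reactions of the class form, the median size of a barrier's move is 6.9 kcal/mol, that of a gap's move 0.5 kcal/mol; 1.0 kcal/mol or less is the move of eight gaps in ten; of the 57 pairs whose gap is called at B3LYP/def2-SVP, the order at B3LYP-D3(BJ)/def2-SVP is the same in 50, the reverse in none and too close to call in 7; this pair is one of those counted. Should a further pair of this class come up, carry the gap over from B3LYP/def2-SVP to B3LYP-D3(BJ)/def2-SVP unchanged and allow 1.0 kcal/mol, which covers eight cases of ten; against a gap's 0.5 kcal/mol, a barrier's own median move is 6.9 kcal/mol: twice as much or more; what is counted is what the change of level does to a pair's gap, not the error of either level. For this pair the gap's move is 0.5 kcal/mol: within the 1.0 kcal/mol that covers eight cases of ten; the cyanomethyl member has the lower barrier at B3LYP/def2-SVP and at B3LYP-D3(BJ)/def2-SVP alike: the order holds.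

How often such an estimate holds was counted on some computed cases of the class; for further cases it may hold less often.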